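The ethoxy member is `CCO/[CH:8]=[CH:4]/[CH2:3][B:1](Cl)Cl>>CCO[C@@H:8]([CH:4]=[CH2:3])[B:1](Cl)Cl`, and the cyanomethyl member is `N#CC/[CH:8]=[CH:4]/[CH2:3][B:1](Cl)Cl>>N#CC[C@H:8]([CH:4]=[CH2:3])[B:1](Cl)Cl`.

The two reactions shown share their class: either one, taken from left to right as drawn, is a 1,3-borotropic shift of an allylboron compound.

The single change between the two structures is the group on C8: an ethoxy group, bonded through its oxygen, in the ethoxy member, and a cyanomethyl group, bonded through its methylene carbon, in the cyanomethyl member. On the left-hand side of each reaction stands an open chain: B1, which bears two chlorine atoms, is bonded to the methylene carbon C3, C3 to C4 by a single bond, and C4 to C8 by a double bond. On the right-hand side stands a molecule in which B1 and the varied group both sit on C8, and C4 joins C8 to a terminal methylene carbon C3. The new bond is B1-C8, and B1-C3 is gone; C3-C4 rises to a double bond and C4-C8 drops to a single bond. The varied group sits directly on C8, an atom whose bonds change, on both sides.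

The four reaction energies are computed at B3LYP-D3(BJ)/def2-SVP for the gas phase; which member has the lower, that is the more negative, reaction energy is said only for differences above 1.0 kcal/mol; the structures of reactants and products were optimised once, at B3LYP-D3(BJ)/def2-SVP, and their harmonic frequencies come from that level too; both reaction energies are defined alike: the difference between the reactant and the product, each at its lowest located minimum, with the left-hand side subtracted; the zero-point-corrected energy of a molecule is its electronic energy together with what its harmonic vibrations hold at absolute zero.

In electronic energy the ethoxy member shows a reaction energy of 9.8 kcal/mol, the cyanomethyl member one of 1.7 kcal/mol: the cyanomethyl member is lower in reaction energy by 8.1 kcal/mol.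

For the reaction energy in the zero-point-corrected energy the calculation returns 9.5 kcal/mol for the ethoxy member and 1.9 kcal/mol for the cyanomethyl member; the cyanomethyl member's reaction energy is the lower of the two, by 7.6 kcal/mol.

Subtracting the ethoxy member's reaction energy from the cyanomethyl member's gives the energy of a formal exchange: the cyanomethyl member's reaction forwards, the ethoxy member's backwards.

The shifts from electronic energy to the zero-point-corrected energy are -0.3 kcal/mol (the ethoxy member) and +0.2 kcal/mol (the cyanomethyl member); the difference between the two changes by 0.5 kcal/mol, from -8.1 kcal/mol to -7.6 kcal/mol.

From 93 reactions of this class 128 pairs were formed and counted: 0.4 kcal/mol is the median size of a difference's change, 0.2 kcal/mol that of a reaction energy's shift; in eight pairs out of ten the change is 0.5 kcal/mol or less; of 103 pairs with a lower member in electronic energy, that member is still the lower in the zero-point-corrected energy in 102, the other one in none, and the call is too close in 1; this pair was itself counted for the class.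

For one more pair from the class, carry the difference in electronic energy over unchanged; eight times out of ten the difference in the zero-point-corrected energy lies within 0.5 kcal/mol of that; the ranking is kept in 102 of 103 ranked pairs; in this class one reaction energy alone shifts no more than a difference changes: 0.2 kcal/mol against 0.4 kcal/mol in the median; the counts compare one setting with the other and give no verdict on the harmonic treatment.

Held against that rule, this pair's difference changes by 0.5 kcal/mol, within the rule's 0.5 kcal/mol; the ranking is the same both times: the cyanomethyl member lies lower in electronic energy and in the zero-point-corrected energy.

How often such an estimate holds was counted on some computed cases of the class; for further cases it may hold less often.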